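`C[NH:2]O.[H]/N=[CH:9]\[C:5](=C)C`

A ring of four reacting atoms, H2, N2, C9 and C5, stands at the saddle point of this step: `C[NH:2]O.[H]/N=[CH:9]\[C:5](=C)C>>[H]/N=[CH:9]\[N:2](C)O.C=[CH:5]C`. Sorted by what happens to the bonds, this step stands with steps that start from two molecules, from a public data set, recomputed at one level, in which likewise a carbon-hydrogen bond forms, a carbon-nitrogen bond forms, a carbon-carbon bond breaks and a hydrogen-nitrogen bond breaks. The sorting looks at the changing bonds and at which of them share an atom, at nothing beyond in the molecules; the members hold up to 10 non-hydrogen atoms. One molecule, `C[NH:2]O`, is a hydroxylamine whose nitrogen N2 bears a methyl group, a hydroxyl group and H2. The other, `[H]/N=[CH:9]\[C:5](=C)C`, is an imine whose nitrogen carries one hydrogen and a double bond to C9. C9 bears a hydrogen of its own and a single bond to C5. C5 carries a methyl group and a double bond to a methylene end, and it holds no hydrogen in this molecule. The reacting atoms divide evenly between the two molecules: N2 and H2 belong to the hydroxylamine, C9 and C5 to the imine. The N2-H2 bond breaks and the H2-C5 bond forms. The C5-C9 bond breaks and the N2-C9 bond forms. What is new in `[H]/N=[CH:9]\[N:2](C)O` is the bond from the imine carbon C9 to N2, which now bears that carbon, the methyl group and the hydroxyl group. What is new in `C=[CH:5]C` is the former H2 on C5, in the place that C9 held. In this class two molecules meet at the saddle point; level, geometries and harmonic frequencies: B3LYP-D3(BJ)/def2-SVP, gas phase; both barriers count from the separated molecules. At absolute zero the vibrations still hold energy, the zero-point energy; its change up to the saddle point corrects the electronic barrier. This step's barrier is 68.8 kcal/mol in electronic energy and 66.3 kcal/mol with zero-point energy: a correction of -2.5 kcal/mol. Counted over 88 of the class's steps, the correction has a median of -1.9 kcal/mol; the middle four fifths reach from -2.9 kcal/mol to -0.5 kcal/mol; the step told here lies inside that range. An estimate for a further step of the class: its electronic barrier with 1.9 kcal/mol taken off, give or take 1.4 kcal/mol; at least four counted steps in five bear that out. Here: 66.9 kcal/mol with the median correction, 66.3 kcal/mol by the calculation: 0.6 kcal/mol apart, inside the margin.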